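`C[C:6](C)=[N+:1]=[N-:2].C/[CH:7]=[N:3]/C`

Take the ring of five atoms in which the bonds change: C6, N1, N2, N3 and C7, in that order around the ring. You can read it off the reaction as drawn: `C[C:6](C)=[N+:1]=[N-:2].C/[CH:7]=[N:3]/C>>C[C:6]1(C)[N:1]=[N:2][N:3](C)[C@@H:7]1C`. The step drawn here, read from left to right, is a 1,3-dipolar cycloaddition of a diazo compound to an imine. Look at the left side with me. The diazo compound has C6 carrying two methyl groups, with a double bond from C6 to N1 and another from N1 to N2; N1 bears the positive formal charge and N2 the negative one. The imine has C7 carrying one methyl group and one hydrogen, with a double bond to N3, and N3 carries the other methyl group.

Now the right side. C6 still holds its two methyl groups and is joined to N1 and C7. C7 is joined to C6 and N3 and keeps its methyl group and its hydrogen. N3 keeps its methyl group and is joined to N2. The formal charges are gone. Two bonds form, C6-C7 and N2-N3, and that closes the ring. C6-N1 drops to a single bond, and C7-N3 drops to a single bond. N1-N2 is drawn double on both sides.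

Before you walk the path, you need the conventions. The level is B3LYP-D3(BJ)/def2-SVP in the gas phase and the energies are given in electronic energy, unless something else is named; a barrier is counted from the complex of the two partners. By bond order is meant the Wiberg bond order in the IAO basis, by charge the IAO charge. Start with the atoms C6 and C7, then look at N2 and N3. 4% into the stretch of the path in which the bonds change, the electronic energy at B3LYP-D3(BJ)/def2-SVP in the gas phase stands at 8.7 kcal/mol above the complex of the two partners; C6-C7 is 2.60 Å long (bond order 0.07), N2-N3 is 2.56 Å long (0.05).

Where does the transition state lie? The transition state lies at 41% of the stretch of the path in which the bonds change. How high is it? The calculation finds a barrier in electronic energy above the complex of the two partners at B3LYP-D3(BJ)/def2-SVP in the gas phase that comes to 19.9 kcal/mol. Beside it stands a barrier in electronic energy above the complex of the two partners at ωB97M-V/def2-TZVP//B3LYP-D3(BJ)/def2-SVP in the gas phase that comes to 21.1 kcal/mol. How far have the bond changes come there? Judged by how far the bond changes have come at the transition state, 36% on average (under 40% early, over 60% late), the transition state is early; the per cent of the stretch says where it lies on the way, which is another measure. Along the path the bonds change in one stage.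

Now cross to the other side of the barrier and look again at C6-C7 and N2-N3. 98% into the stretch of the path in which the bonds change, the electronic energy at B3LYP-D3(BJ)/def2-SVP in the gas phase stands at 14.9 kcal/mol below the complex of the two partners; C6-C7 is 1.57 Å long (bond order 0.95), N2-N3 is 1.46 Å long (1.02). At 98% of that stretch the path is not yet at its end: the energy there lies 9.2 kcal/mol above the minimum at the product end of the path. The computed step has a -24.1 kcal/mol reaction energy in electronic energy between the minima at the two ends of the path at B3LYP-D3(BJ)/def2-SVP in the gas phase.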